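What did the forecaster have to work with? Only the drawn structures, the list of bonds that change, and the question. The reactants are `[H]/N=[C:1](/C)[O:5]C` and `C=[CH:3]N`, the products `C[OH:5]` and `[H]/N=[C:1](/C)[C:3](=C)N`. No energy, no distance and no charge from any calculation was on hand.

What do the structures alone say? In the reactants C1 carries the methoxy oxygen O5, and C3 carries the hydrogen H3 and an amino group. In the products C1 is bonded to C3, and the former H3 sits on O5 in a separate small alcohol. Two bonds form, C1-C3 and O5-H3. Two bonds break, C3-H3 and C1-O5. The four reacting atoms make a ring of four at the transition state.

How did the forecaster reason toward a barrier? The forecaster reasoned that so small a ring would force poor overlap among the partial bonds. It reasoned that the hydrogen could not be handed over in a straight line between carbon and oxygen. The forecaster thought the amino group on C3 and the imino nitrogen on C1 would polarise the new carbon-carbon bond and would help somewhat. It expected that the opposite charges building up on O5 and C3 could not be kept apart without a surrounding medium. The barrier should therefore be large for a ring exchange of this size, in the forecaster's view.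

How did it reason toward the look of the saddle point? The forecaster argued that the bonds traded for one another would roughly balance in energy. From that balance it expected a central transition state. It pictured C1-C3 as stretched but clearly bonding there. The hydrogen was expected to sit roughly equally between C3 and O5.

The energies are electronic energies at B3LYP-D3/TZVP in the gas phase, each side as the set optimised it, each molecule on its own: the energies and the saddle point come from the RGD1 data set, which assigned the saddle point to this reaction with a trained classifier and reports no path followed from it at a DFT level. Ours are the bond orders (Wiberg, IAO basis) and the IAO charges, at B3LYP-D3(BJ)/def2-SVP on the set's geometries.

How long are the two forming bonds at the saddle point? The optimised structure has C1-C3 at 2.22 Å at the transition state. On this carbon-carbon distance: the forecast of 2.05 Å for C1-C3 was 0.17 Å too short. The hydrogen's new partner comes next, with O5-H3 at 1.27 Å. The forecast of 1.35 Å for O5-H3 was 0.08 Å too long, which counts as a hit.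

Where do the two breaking bonds stand? The same structure shows C3-H3 at 1.32 Å and C1-O5 at 2.08 Å.

How far has each bond changed, counted in bond order? For the forming pair, C1-C3 has made 27% of its change in bond order, and O5-H3 has made 41% of its change in bond order. For the breaking pair, C3-H3 has made 51% of its change in bond order, and C1-O5 has made 72% of its change in bond order. Among the pairs that can be ranked, at the transition state, C1-O5 is further along than C1-C3, and C1-O5 is further along than O5-H3 at the transition state. Over the whole ring, on average the four forming and breaking bonds stand at 47% of their change in bond order at the transition state. As to where that places the saddle point: the blind forecast that the transition state would be central holds: this is a central transition state.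

How do the two sides compare in energy? The calculation yields a reaction energy that comes to 3.7 kcal/mol. The way back has a reverse barrier of 70.9 kcal/mol above the separate products.

How high is the climb in the forward direction? It comes out as a 74.6 kcal/mol barrier above the separate reactants. Set against this figure, the blind forecast of 48.0 kcal/mol for the barrier was 26.6 kcal/mol too low. A second calculation, at the more reliable ωB97M-V/def2-TZVP//B3LYP-D3(BJ)/def2-SVP and with each molecule at its lowest located minimum, gives this step a forward barrier of 82.1 kcal/mol.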